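Which bonds change in this step? Take it as drawn: `[Au+:4]<-1(<-[P:5](C)(C)C)<-[C:1](#[C:2]1C)c1c(nc(n(c1)CCN1C(CS[C@H]1CO)=O)=O)[NH2:3]>>[Au:4]([C:1]1=[C:2]([NH2+:3]c2c1cn(c(n2)=O)CCN1[C@@H](SCC1=O)CO)C)<-[P:5](C)(C)C`. In the drawing C2-N3 forms while Au4-C2 breaks. Both energies and geometries were obtained with a neural network potential, OrbMol v2.

Now read the drawing. C1 carries a six-membered ring with two nitrogens and a carbonyl group, C2 carries a methyl group, and N3 is an amino group on the ring carbon next to the one holding C1. The step is the attack of an ortho heteroatom on an aryl alkyne bound to gold. Closing C2-N3 makes a five-membered ring from C1, C2, N3 and those two ring carbons, while an ethylene chain on a ring nitrogen leads to a second five-membered ring, which contains sulfur and bears a hydroxymethyl group. At the start Au4 holds trimethylphosphine, and it also sits side-on on C1 and C2.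

The forecaster had the structures, the type of step, the method and a remark on the start, but no number. The forecaster reasoned that the trimethylphosphine, a strong donor opposite the alkyne, left the gold cation a moderate electrophile that could still slip toward C1, which stayed on gold throughout and made C2 the electron-poor end. It judged that the methyl group on C2 helped hold positive charge there, yet added slight crowding. It reasoned that N3 was a poor nucleophile, its lone pair delocalised into the electron-poor ring, and that attack meant twisting that pair out of conjugation and pyramidalising N3. It expected a substantial barrier, as the five-membered closure also forced a tight angle on an alkyne held nearly linear at the start. It weighed the fully charged ammonium nitrogen at the end, with no base to take a proton and nothing around it to stabilise the charge, against a new carbon-nitrogen sigma bond and a strong gold-vinyl bond. The forecaster judged that these roughly cancelled, with the lost ring conjugation of N3 tipping the step slightly uphill. It reasoned that an uphill step implied a rather late saddle point, with C2-N3 well advanced and Au4-C2 stretched toward its nonbonded distance.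

Now the calculation. OrbMol v2 approximates ωB97M-V/def2-TZVPD, and a small network trained at that level on like steps corrected the electronic energies. The electronic energies hold no zero-point energy. The complex is a singly charged cation, taken without a counterion. Gas-phase electronic energy is meant, measured from the starting form. The step takes a climb of 22.1 kcal/mol to the saddle point. The barrier belongs to a single starting conformer. The forecast of 23.0 kcal/mol for the barrier proved 0.9 kcal/mol too high. The end lies 3.4 kcal/mol above the start, and the profile also gives 18.7 kcal/mol for the reverse step. The guess for end minus start, 5.0 kcal/mol, proved 1.6 kcal/mol too high.

Turn to the geometry, beginning with the metal and the alkyne carbons. At the start Au4-C1 is 2.27 Å, at the transition state 2.11 Å, at the end 2.07 Å. C1-C2 is 1.23 Å at the start, 1.27 Å at the saddle point and 1.34 Å at the end. At the transition state the angle Au4-C1-C2 comes to 118°; it is 76° at the start and 134° at the end. At the transition state the angle P5-Au4-C1 is 170°, at the end 172°.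

Then come the two bonds from your question. C2-N3 is 2.25 Å at the transition state and 1.53 Å at the end. On C2-N3 in the transition state the forecaster said 1.85 Å, which is 0.40 Å too short. At the transition state Au4-C2 comes to 2.92 Å; it is 2.31 Å at the start and 3.14 Å at the end. For Au4-C2 at the transition state the guess came to 2.80 Å, 0.12 Å too short.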